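Start with what sits on the reacting atoms. The reaction as drawn is `[CH:1]#[N+:4][S-:2].C[C:3](C)=[CH:9]c1cccnc1>>C[C:3]1(C)[S:2][N:4]=[CH:1][C@@H:9]1c1cccnc1`. On the left, C1 carries one hydrogen and a triple bond to N4, and N4 is joined to S2. N4 holds the formal positive charge and S2 the formal negative one. In the alkene partner, C3 carries two methyl groups, while C9 carries one hydrogen and a pyridine ring. The nitrogen of that ring has no label, and no bond of the ring changes in the drawing. The step drawn here, read from left to right, is a 1,3-dipolar cycloaddition of a nitrile sulfide to an alkene.

The drawing pairs S2 with C3, the carbon with the two methyl groups, and C1 with C9, the carbon with the pyridine ring. C1-C9 is a new bond and S2-C3 is a new bond. C9-C3 drops to a single bond. C1-N4 is drawn triple on the left and double on the right. The product as drawn has a five-membered ring and no formal charges. Three atoms of the left partner and two of the alkene make up that ring. On the right, C9 carries four different groups: the hydrogen, the pyridine ring, C1 and C3.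

Now follow the path from the reactant end. The level is B3LYP-D3(BJ)/def2-SVP in the gas phase and the energies are given in electronic energy, unless something else is named; a barrier is counted from the complex of the two partners. Charges are IAO charges and bond orders are Wiberg bond orders in the IAO basis. The bonds to watch are C1-C9 and S2-C3. At 24% of the stretch of the path in which the bonds change the electronic energy at B3LYP-D3(BJ)/def2-SVP in the gas phase is 13.7 kcal/mol above the complex of the two partners, with C1-C9 at 2.26 Å (bond order 0.24), S2-C3 at 2.89 Å (0.18).

How high does the path go? The calculation gives a 13.8 kcal/mol barrier in electronic energy above the complex of the two partners at B3LYP-D3(BJ)/def2-SVP in the gas phase. Beside it stands a 17.0 kcal/mol barrier in electronic energy above the complex of the two partners at ωB97M-V/def2-TZVP//B3LYP-D3(BJ)/def2-SVP in the gas phase.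

Where does the transition state lie? The transition state lies at 27% of the stretch of the path in which the bonds change. In the same terms, judged by how far the bond changes have come, the transition state is early. How many stages does the path have? The path runs in one stage. Do the two new bonds change together or one after the other? C1-C9 is half changed at 39% of the stretch of the path in which the bonds change, and S2-C3 is half changed at 47% of that stretch.

Look again at C1 and C9, and at S2 and C3. At 96% of the stretch of the path in which the bonds change the electronic energy at B3LYP-D3(BJ)/def2-SVP in the gas phase is 25.2 kcal/mol below the complex of the two partners, with C1-C9 at 1.54 Å (bond order 0.96), S2-C3 at 2.15 Å (0.83). The point at 96% of that stretch is not the path's end: its energy stands 10.3 kcal/mol above the minimum at the product end of the path. The step comes with a reaction energy of -35.5 kcal/mol in electronic energy between the minima at the two ends of the path at B3LYP-D3(BJ)/def2-SVP in the gas phase. This step's reaction energy is better taken from ωB97M-V/def2-TZVP, which on the same geometries gives -44.8 kcal/mol.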